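`C[CH:1](C)[c:9]1[n:6][o:5][c:7](=O)[o:3]1>>C[CH:1](C)[N:6]=[C:9]=[O:3].O=[C:7]=[O:5]`

`O=[c:7]1[o:5][n:6][c:9]([CH:1]2CC2)[o:3]1>>O=[C:7]=[O:5].C1C[CH:1]1[N:6]=[C:9]=[O:3]`

The two reactions shown share their class: either one, taken from left to right as drawn, is a loss of carbon dioxide from a dioxazolone to an isocyanate (the Lossen type).

The single change from the isopropyl member to the cyclopropyl member lies in the group attached through C1: in the isopropyl member C1 carries two methyl groups, and in the cyclopropyl member C1 is one atom of a three-membered carbon ring. The left-hand side of each reaction holds one molecule, a five-membered ring of C9, N6, O5, C7 and O3, with an exocyclic oxygen on C7 and the group on C9. The right-hand side holds two molecules: the isocyanate, with the group on N6, and carbon dioxide, which contains C7 and O5. In both reactions the C1-N6 bond forms, and C1-C9, N6-O5 and C7-O3 break. C9-O3 and O5-C7 each rise to a double bond. The group sits directly on the changing bonds: C1 is bonded to C9 on the left-hand side and to N6 on the right-hand side. The two methyl groups and the two ring methylene carbons lie further off.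

Two reaction energies within 1.0 kcal/mol of each other are too close to call; otherwise the more negative one is named as the lower; neither the level nor the medium changes: each number is a reaction energy at B3LYP-D3(BJ)/def2-SVP in the gas phase; structures are not part of the comparison: reactants and products are those of B3LYP-D3(BJ)/def2-SVP, and so are the harmonic frequencies; for both members the reaction energy is taken between the separate, relaxed molecules of the two sides, right-hand side less left-hand side; the conditions behind a free energy are an ideal gas at 1 atm for each molecule, and 298.15 K; two product molecules have more free motion than the one reactant had, and only the free energy counts that gain of entropy. In electronic energy the reaction energy of the isopropyl member is -40.5 kcal/mol and that of the cyclopropyl member -37.2 kcal/mol; the isopropyl member's reaction energy is the lower of the two, by 3.3 kcal/mol. In free energy, -54.8 kcal/mol is computed as the reaction energy of the isopropyl member, -51.8 kcal/mol as that of the cyclopropyl member, so that the isopropyl member lies 3.0 kcal/mol lower. The difference, the cyclopropyl member's reaction energy less the isopropyl member's, is what a formal exchange would cost or give: the cyclopropyl member's reaction forwards together with the isopropyl member's backwards. As the kind of energy changes, the isopropyl member's reaction energy shifts by -14.3 kcal/mol, the cyclopropyl member's by -14.6 kcal/mol: the difference goes from +3.3 kcal/mol to +3.0 kcal/mol, a change of 0.3 kcal/mol. The count for this class covers 269 pairs built from 190 reactions: one reaction energy shifts by 14.1 kcal/mol and a pair's difference by 0.3 kcal/mol (median sizes); in eight pairs out of ten the difference changes by 0.6 kcal/mol at most; of 104 pairs with a lower member in electronic energy, that member is still the lower in free energy in 93, the other one in none, and the call is too close in 11; that count includes this pair. On a further pair from this class, estimate the difference in free energy by the one in electronic energy; eight times out of ten the two lie within 0.6 kcal/mol; of the 104 ranked pairs the ranking survives in 93; for a single reaction energy the median shift is 14.1 kcal/mol, two times the difference's 0.3 kcal/mol or more; the 0.6 kcal/mol reflects how the differences scatter, not how accurate the harmonic treatment is. For this pair the rule is off by 0.3 kcal/mol, a miss within the 0.6 kcal/mol that covers eight pairs in ten; and the isopropyl member keeps the lower reaction energy from electronic energy to free energy.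

How often such an estimate holds was counted on some computed cases of the class; for further cases it may hold less often.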